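`C=[C:8](C)[N@H+:5](C)[O-:3]`

Student: When the oxygen of this amine oxide takes over the carbon that nitrogen was holding, what does the path between the two structures look like?

Tutor: Start with the ring in which everything happens. It has three atoms: C8, N5 and O3. In the reactant `C=[C:8](C)[N@H+:5](C)[O-:3]` two of its sides are already bonds. O3, which carries the formal negative charge, is bonded to N5, which carries the formal positive charge, and N5 is bonded to C8. C8 is the inner carbon of the propenyl group; it also holds a methyl group and the double bond to the methylene end. The third side of the triangle, between C8 and O3, is open.

Now look at the product `C=[C:8](C)[O:3][NH:5]C`. O3 sits between C8 and N5, the formal charges are gone, and N5 keeps its hydrogen and its methyl group. So two bonds change: C8-O3 forms and N5-C8 breaks. The bond between N5 and O3 is drawn single on both sides, and the whole alkenyl group moves from one neighbour to the other.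

That leaves questions which the drawings alone leave open. How high is the climb? Where on the path does the transition state lie? How do the two changing bonds stand when the top is reached? Does the path pause anywhere?

Two conventions before we walk: bond orders are Wiberg bond orders in the IAO basis, and unless something else is named, an energy here is an electronic energy at B3LYP-D3(BJ)/def2-SVP in the gas phase, and a barrier is counted from the minimum at the reactant end of the path.

Begin at the reactant end and watch the open side of the triangle, the distance from O3 to C8, next to the side that nitrogen still holds. The calculation finds that 3% into the stretch of the path in which the bonds change, the electronic energy at B3LYP-D3(BJ)/def2-SVP in the gas phase stands at 20.4 kcal/mol above the minimum at the reactant end of the path; C8-O3 is 1.91 Å long (bond order 0.19), N5-C8 is 1.48 Å long (0.90).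

Next, look for the top. According to the calculation, the transition state lies at 33% of the stretch of the path in which the bonds change, and judged by how far the bond changes have come, the transition state is early. The climb to it comes out as a barrier of 33.8 kcal/mol in electronic energy above the minimum at the reactant end of the path at B3LYP-D3(BJ)/def2-SVP in the gas phase. On the same geometries the calculation gives a barrier of 35.0 kcal/mol in electronic energy above the minimum at the reactant end of the path at ωB97M-V/def2-TZVP//B3LYP-D3(BJ)/def2-SVP in the gas phase.

What does the triangle look like at that summit? Keep your eye on the same two sides, and the calculation finds that 33% into the stretch of the path in which the bonds change, the electronic energy at B3LYP-D3(BJ)/def2-SVP in the gas phase stands at 33.8 kcal/mol above the minimum at the reactant end of the path; C8-O3 is 1.66 Å long (bond order 0.53), N5-C8 is 1.60 Å long (0.65). As for how the two compare there, at the transition state, N5-C8 is less advanced than C8-O3.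

You asked about a pause. In the calculation, the path has a single stage.

Finally, go to the product end and look once again at the side of the triangle that nitrogen gives up and the side that oxygen has taken, where the calculation finds that 98% into the stretch of the path in which the bonds change, the electronic energy at B3LYP-D3(BJ)/def2-SVP in the gas phase stands at -4.5 kcal/mol above the minimum at the reactant end of the path; C8-O3 is 1.40 Å long (bond order 0.95), N5-C8 is 2.07 Å long (0.04).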